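Let us start with what is on the board. Here is `[CH:8]#[N+:2][CH2-:9]`: C8 carries one hydrogen and a triple bond to N2, and N2 is joined to the methylene end, C9. As drawn, N2 bears the formal positive charge and C9 the formal negative one. Beside it we draw `COC(=O)O[CH:7]=[CH2:3]`. C7 carries one hydrogen and the oxygen of the methyl carbonate group, and C3 is the bare methylene end of the double bond. The carbonate group is the one substituent in the picture, and it sits on C7.

Which end of one molecule finds which end of the other? Each path forms two new carbon-carbon bonds, and each product as drawn holds a five-membered ring with one nitrogen in it. Path 1 is `[CH:8]#[N+:2][CH2-:9].COC(=O)O[CH:7]=[CH2:3]>>COC(=O)O[C@H:7]1[CH2:9][N:2]=[CH:8][CH2:3]1`. Here C8-C3 forms and C9-C7 forms, and we arrive at `COC(=O)O[C@@H]1CC=NC1`. Path 2 is `[CH:8]#[N+:2][CH2-:9].COC(=O)O[CH:7]=[CH2:3]>>COC(=O)O[C@@H:7]1[CH:8]=[N:2][CH2:9][CH2:3]1`. Here C8-C7 forms and C9-C3 forms, and we arrive at `COC(=O)O[C@@H:7]1[CH:8]=[N:2][CH2:9][CH2:3]1`. On both paths the double bond between C3 and C7 drops to a single bond. In the ring of path 1, the carbonate-bearing C7 has C9 as a neighbour. In the ring of path 2, the same carbon has C8 as a neighbour, and C8 is the carbon of the new double bond to N2.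

Now, what could be said from the drawings alone? The forecaster reasoned that C8 would behave like a carbene and accept electron density. It reasoned, probably mistakenly, that C9 would be the nucleophilic end, which in the usual picture of this nitrile ylide is C8. The forecaster thought that the carbonate oxygen would donate into the double bond. It reasoned that C3 would then be the nucleophilic site and that C7 could hold positive charge beside that oxygen. The forecaster expected that path 1 would join C8 to C3 and C9 to C7 in keeping with these charges. The forecaster argued that path 2 would run against the charges it had assumed for both molecules. It reasoned that positive charge would then have to sit on C3, away from the oxygen. The forecaster expected that path 1 would have the lower barrier.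

Unless something else is named, an energy here is an electronic energy at ωB97M-V/def2-TZVP on geometries from B3LYP-D3(BJ)/def2-SVP in the gas phase and a barrier is counted from the separated molecules. For the two barriers, the blind forecast that path 1 would have the lower barrier does not hold: the barrier in electronic energy above the separated molecules at ωB97M-V/def2-TZVP//B3LYP-D3(BJ)/def2-SVP in the gas phase on path 2, 7.1 kcal/mol, and that on path 1, 7.4 kcal/mol, are about the same. Looking at the pair side by side, the barrier in electronic energy above the separated molecules at ωB97M-V/def2-TZVP//B3LYP-D3(BJ)/def2-SVP in the gas phase of path 1 and that of path 2 lie 0.3 kcal/mol apart, which counts as about the same. Path 2 and path 1 lie too close to name a winner.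

What do we see when we stand at each saddle point? Charges are IAO charges and bond orders are Wiberg bond orders in the IAO basis, at B3LYP-D3(BJ)/def2-SVP. Along the reaction coordinate, the transition state is early in both paths. Now we take the new bonds one path at a time. C8-C3 and C9-C7 are about equally far along at the transition state of path 1. For the pair on the other path, C9-C3 and C8-C7 are about equally far along at the transition state of path 2. The two paths are about the same in the mean share of their change in bond order that the two forming bonds have made, the charge on C8, the charge on C9 and the synchronicity, all at the transition state.

What is left to look at? The two carbons of the alkene are one place, and each path gives us a charge on both of them. Path 1 has C3 with a charge of -0.31 e at the transition state of path 1 and C7 with a charge of 0.00 e. Path 2 has C3 with a charge of -0.35 e at the transition state of path 2 and C7 with a charge of 0.04 e.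

Then we walk on past each saddle point, to the two rings as drawn. For these two products, the reaction energy in electronic energy between the separate, relaxed molecules of the two sides at ωB97M-V/def2-TZVP//B3LYP-D3(BJ)/def2-SVP in the gas phase on path 1, -78.2 kcal/mol, is lower than that on path 2, -76.0 kcal/mol. We finish back at the saddle points with the energies on the geometry's own footing, where the barrier in electronic energy above the separated molecules at B3LYP-D3(BJ)/def2-SVP in the gas phase on path 2, 4.6 kcal/mol, and that on path 1, 4.8 kcal/mol, are about the same.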